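I start with what the drawing puts around the reacting atoms: `C[c:6]1[cH:8][cH:4]c(=O)o[cH:5]1.CC(C)(C)[C:2]#[CH:1]>>CC(C)(C)[C:2]1=[CH:1][C@H:5]2OC(=O)[C@@H:4]1[CH:8]=[C:6]2C`. In the ring of the pyrone, C4 stands next to the carbonyl carbon. C5 stands next to the ring oxygen. C6 carries the methyl group and is bonded to C5 and C8. C8 links C6 to C4. On the alkyne, C2 carries the tert-butyl group and C1 carries a hydrogen. That is my map. Two bonds form: C4-C2 and C5-C1. In the drawn product, C8-C6 is a double bond. C2-C1 is a double bond there too, and the ester bridge still links C4 and C5. The step drawn here, read from left to right, is a Diels-Alder reaction of a 2-pyrone with an alkyne.

I take the forecaster's reasoning next. The forecaster reasoned that the ring would give up much of its delocalisation. It reasoned that neither partner would offer strong push or pull. It concluded that the pair would be poorly matched and that the climb should be hard. The forecaster thought the tert-butyl group would shield C2. It argued, mistakenly, that C4 would be the electron-poor end of the diene and that C5 would be the electron-rich end; in this pyrone the polarity is the other way round. It reasoned that C1 would pair best with C5. The forecaster expected C5-C1 to change first, with C4-C2 closing later. The forecaster judged that the ring's lost stabilisation and the new sigma bonds would put the transition state near the midpoint of the path. It expected one transition state and a single continuous descent from it, in one stage.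

I commit to those as the claims to test. Now I walk the path. What follows is electronic energy at B3LYP-D3(BJ)/def2-SVP in the gas phase wherever nothing else is named, with each barrier counted from the complex of the two partners. The bond orders are of Wiberg's kind, in the IAO basis.

On the climb I watch C4-C2 and C5-C1. At 24% of the stretch of the path in which the bonds change the electronic energy at B3LYP-D3(BJ)/def2-SVP in the gas phase is 23.8 kcal/mol above the complex of the two partners, with C4-C2 at 2.59 Å (bond order 0.13), C5-C1 at 2.26 Å (0.22). Where does the transition state lie? The transition state comes at 36% of the stretch of the path in which the bonds change. The blind forecast that the transition state would be central does not hold: judged by how far the bond changes have come at the transition state, 32% on average (under 40% early, over 60% late), the transition state is early; the per cent of the stretch says where it lies on the way, which is another measure.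

How high is that saddle point? The calculation gives a 28.4 kcal/mol barrier in electronic energy above the complex of the two partners at ωB97M-V/def2-TZVP//B3LYP-D3(BJ)/def2-SVP in the gas phase. Beside it stands a 26.0 kcal/mol barrier in electronic energy above the complex of the two partners at B3LYP-D3(BJ)/def2-SVP in the gas phase. The blind forecast of 30.0 kcal/mol for the barrier in electronic energy above the complex of the two partners at B3LYP-D3(BJ)/def2-SVP in the gas phase came out 4.0 kcal/mol too high. As for the sequence, the blind forecast that C5-C1 would change before C4-C2 along the path has the numbers leaning in its favour: they put C5-C1 ahead, though not by enough on every measure for a firm call.

Then I check C4-C2 and C5-C1 once more. At 97% of the stretch of the path in which the bonds change the electronic energy at B3LYP-D3(BJ)/def2-SVP in the gas phase is 18.4 kcal/mol below the complex of the two partners, with C4-C2 at 1.72 Å (bond order 0.88), C5-C1 at 1.55 Å (0.97). At 97% of that stretch the path is not yet at its end: the energy there lies 13.5 kcal/mol above the minimum at the product end of the path. The step has a reaction energy of -31.9 kcal/mol in electronic energy between the minima at the two ends of the path at B3LYP-D3(BJ)/def2-SVP in the gas phase. The blind forecast that the path would run in one stage holds: along the path the bonds change in one stage.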